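A: Start with the bonds in `[NH2:1][O:5][NH:8][CH3:4]`. N1-H1 breaks and C4-N8 breaks, while C4-H1 forms. The hydrogen on N1 is handed to the methyl carbon, and the methyl group departs from N8 as methane, `C`.

B: What remains of the chain?

A: The three heavy atoms N1, O5 and N8, drawn as `[H]/[N:8]=[O+:5]\[NH-:1]`, with a formal positive charge on O5 and a formal negative charge on N1. One molecule turns into two.

B: H1 and C4 sit at opposite ends of the chain. How do they meet?

A: At the saddle point the reacting atoms H1, N1, O5, N8 and C4 form a ring of five atoms.

B: Then the open questions are these. How high is the barrier, and where does the product pair lie against the reactant? And how does the answer depend on the level chosen for the energy?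

A: A convention comes before any energy: the level is B3LYP-D3(BJ)/def2-SVP in the gas phase and the energies are given in electronic energy, unless something else is named; a barrier is counted from the minimum at the reactant end of the path. The saddle point and the minima on both sides of it were optimised at that level, and every other level is a single point on those structures. For the step itself the calculation finds a barrier in electronic energy above the minimum at the reactant end of the path at B3LYP-D3(BJ)/def2-SVP in the gas phase that comes to 75.5 kcal/mol.

B: And the product side?

A: The path ends at a reaction energy of 42.4 kcal/mol in electronic energy between the minima at the two ends of the path at B3LYP-D3(BJ)/def2-SVP in the gas phase.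

B: Which level comes next, and what is the barrier there?

A: The single points yield a barrier in electronic energy above the minimum at the reactant end of the path at B3LYP/def2-SVP//B3LYP-D3(BJ)/def2-SVP in the gas phase that comes to 76.0 kcal/mol. Against the geometry's own level, in electronic energy in the gas phase, the change from B3LYP-D3(BJ)/def2-SVP to B3LYP/def2-SVP//B3LYP-D3(BJ)/def2-SVP moves the barrier, counted from the minimum at the reactant end of the path, by 0.5 kcal/mol, which counts as about the same.

B: The reaction energy there?

A: This level has a reaction energy of 41.6 kcal/mol in electronic energy between the minima at the two ends of the path at B3LYP/def2-SVP//B3LYP-D3(BJ)/def2-SVP in the gas phase.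

B: Now the two levels with the other basis set.

A: One of them returns a barrier in electronic energy above the minimum at the reactant end of the path at M06-2X/def2-TZVP//B3LYP-D3(BJ)/def2-SVP in the gas phase that comes to 85.7 kcal/mol. Here in electronic energy in the gas phase, the change from B3LYP-D3(BJ)/def2-SVP to M06-2X/def2-TZVP//B3LYP-D3(BJ)/def2-SVP raises the barrier, counted from the minimum at the reactant end of the path, by 10.2 kcal/mol. Its product pair stands at a reaction energy of 50.9 kcal/mol in electronic energy between the minima at the two ends of the path at M06-2X/def2-TZVP//B3LYP-D3(BJ)/def2-SVP in the gas phase.

B: And the remaining one?

A: It comes out with a barrier in electronic energy above the minimum at the reactant end of the path at ωB97M-V/def2-TZVP//B3LYP-D3(BJ)/def2-SVP in the gas phase that comes to 83.2 kcal/mol, along with a reaction energy of 48.4 kcal/mol in electronic energy between the minima at the two ends of the path at ωB97M-V/def2-TZVP//B3LYP-D3(BJ)/def2-SVP in the gas phase. As for the shift, in electronic energy in the gas phase, the change from B3LYP-D3(BJ)/def2-SVP to ωB97M-V/def2-TZVP//B3LYP-D3(BJ)/def2-SVP raises the barrier, counted from the minimum at the reactant end of the path, by 7.7 kcal/mol.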